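Which groups stand on the reacting atoms of `Fc1cc(F)cc([C:7]#[N+:4][S-:6])c1.CS[CH:1]=[CH2:5]>>CS[C@@H:1]1[C:7](c2cc(F)cc(F)c2)=[N:4][S:6][CH2:5]1`?

The step drawn here, read from left to right, is a 1,3-dipolar cycloaddition of a nitrile sulfide to an alkene.

What does the nitrile sulfide `Fc1cc(F)cc([C:7]#[N+:4][S-:6])c1` carry? Its chain of three atoms runs C7, N4, S6. C7 is joined by a triple bond to N4 and by a single bond to a phenyl ring; that ring bears two fluorine atoms, each meta to the ring carbon that holds C7. N4 carries a formal positive charge and S6, the end of the chain, a formal negative charge. Neither N4 nor S6 bears a further substituent.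

What does the alkene `[CH2:5]=[CH:1]SC` carry? Its double bond joins C1 and C5. C1 holds one hydrogen and a methylthio group, whose sulfur is bonded directly to C1. C5 is a methylene end with two hydrogens.

Which bonds change? C7 bonds to C1 and S6 bonds to C5: two bonds form, one at each end of the chain. C7-N4, a triple bond as drawn in the nitrile sulfide, is a double bond in the product, and C1-C5 drops to a single bond. The bonds to the methylthio group and to the phenyl ring stay as they are.

What is new in the product `CS[C@H:1]1[CH2:5][S:6][N:4]=[C:7]1c1cc(F)cc(F)c1`? It contains a new five-membered ring. The ring runs C1, C7, N4, S6, C5 and back to C1, and it carries no formal charge as drawn. C1 now bears four different groups: hydrogen, the methylthio group, C7 and C5. Its configuration is fixed in the drawing.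

Geometries from B3LYP-D3(BJ)/def2-SVP; on them electronic energies in the gas phase, barriers from the separated molecules. 5.4 kcal/mol at B3LYP-D3(BJ)/def2-SVP, 9.0 kcal/mol at B3LYP-D3(BJ)/def2-TZVP: this step's barrier moves by +3.6 kcal/mol between the two. Eight of ten of the 453 steps of its class computed alike show a move between +2.2 kcal/mol and +4.1 kcal/mol, with a median of +3.0 kcal/mol: this step lies inside that span. In eight of ten or more of these steps the class's median, added to the barrier at B3LYP-D3(BJ)/def2-SVP, gave the barrier at B3LYP-D3(BJ)/def2-TZVP to within 1.1 kcal/mol: on a next step of the class computed alike allow for that much. For this step too the sum came within the allowance: 8.4 kcal/mol, 0.6 kcal/mol from its barrier at B3LYP-D3(BJ)/def2-TZVP.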